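Two bonds have to be made in `C/[CH:8]=[N+:2](/C)[O-:3].C[C:7](C)=[CH:5]CC#N>>C[C@@H:8]1[N:2](C)[O:3][C:7](C)(C)[C@@H:5]1CC#N`: C8-C5 and O3-C7. No bond is drawn as breaking; C8-N2 drops to a single bond, and C5-C7 drops to a single bond. The formal charges on N2 and O3 are gone on the right, where C8, N2, O3, C7 and C5 form a five-membered ring. C8 carries one methyl group, C7 carries two, and C5 carries the cyanomethyl group. The step drawn here, read from left to right, is a 1,3-dipolar cycloaddition of a nitrone to an alkene. The saddle point in this calculation is exo, with the cyanomethyl group as the reference group.

How high is the barrier of this step? Does that question have one answer, or does the answer depend on the kind of energy quoted? How far does it move from one level of theory to the next, and what happens to it once a solvent surrounds the molecules?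

To fix the terms, unless the sentence names something else, read every energy as electronic energy at ωB97M-V/def2-TZVP on geometries from B3LYP-D3(BJ)/def2-SVP in the gas phase and every barrier as measured from the separated molecules. The starting value for this discussion is a 15.8 kcal/mol barrier in electronic energy above the separated molecules at ωB97M-V/def2-TZVP//B3LYP-D3(BJ)/def2-SVP in the gas phase. Zero-point energy brings the next value, a 17.5 kcal/mol barrier in electronic energy with zero-point energy above the separated molecules at ωB97M-V/def2-TZVP//B3LYP-D3(BJ)/def2-SVP in the gas phase. Enthalpy comes next, with a 16.6 kcal/mol barrier in enthalpy above the separated molecules at ωB97M-V/def2-TZVP//B3LYP-D3(BJ)/def2-SVP in the gas phase.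

The free energy of activation is the difference in Gibbs energy between the saddle point and the reactants in their standard state, the quantity that enters the rate constant in transition state theory. For this saddle point the calculation shows a 32.2 kcal/mol barrier in free energy (harmonic, 1 atm) above the separated molecules at ωB97M-V/def2-TZVP//B3LYP-D3(BJ)/def2-SVP in the gas phase. The treatment of low modes offers a variant, a 31.9 kcal/mol barrier in free energy (low modes after Grimme, 1 atm) above the separated molecules at ωB97M-V/def2-TZVP//B3LYP-D3(BJ)/def2-SVP in the gas phase. The standard state offers another, a 30.3 kcal/mol barrier in free energy (harmonic, 1 M) above the separated molecules at ωB97M-V/def2-TZVP//B3LYP-D3(BJ)/def2-SVP in the gas phase. With both changes in place the value is a 30.0 kcal/mol barrier in free energy (low modes after Grimme, 1 M) above the separated molecules at ωB97M-V/def2-TZVP//B3LYP-D3(BJ)/def2-SVP in the gas phase. The geometries' own level offers the same comparison. At B3LYP-D3(BJ)/def2-SVP in the gas phase, free energy (harmonic, 1 M) in place of electronic energy raises the barrier, counted from the separated molecules, by 14.5 kcal/mol.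

What do other levels of theory say about the same structures? Level after level on the same structures (the saddle point and the minima on both sides, from B3LYP-D3(BJ)/def2-SVP), the barrier in electronic energy above the separated molecules in the gas phase reads 9.9 kcal/mol at B3LYP-D3(BJ)/def2-SVP, 10.2 kcal/mol at B3LYP-D3(BJ)/6-31G(d), 14.0 kcal/mol at M06-2X/6-311+G(d,p), 12.3 kcal/mol at ωB97X-D/def2-SVP and 15.8 kcal/mol at ωB97M-V/def2-TZVP. Within one functional, with B3LYP-D3(BJ)/def2-SVP as the reference, B3LYP-D3(BJ)/6-31G(d)//B3LYP-D3(BJ)/def2-SVP moves the barrier, counted from the separated molecules, by no more than 0.3 kcal/mol, in electronic energy in the gas phase: the two values count as about the same. On a different functional and basis set, with B3LYP-D3(BJ)/def2-SVP as the reference, M06-2X/6-311+G(d,p)//B3LYP-D3(BJ)/def2-SVP gives a barrier, counted from the separated molecules, that is 4.1 kcal/mol higher, in electronic energy in the gas phase. On the same basis set with another functional, with B3LYP-D3(BJ)/def2-SVP as the reference, ωB97X-D/def2-SVP//B3LYP-D3(BJ)/def2-SVP gives a barrier, counted from the separated molecules, that is 2.4 kcal/mol higher, in electronic energy in the gas phase.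

Two solvents, each in two continuum models, come last. For the first solvent, the barrier, counted from the separated molecules, rises by 2.5 kcal/mol on the way from the gas phase into a conductor-like polarizable continuum model of toluene, at B3LYP-D3(BJ)/def2-SVP, in electronic energy, and the barrier, counted from the separated molecules, rises by 3.5 kcal/mol on the way from the gas phase into the SMD (solvation model based on density) continuum model of toluene, at B3LYP-D3(BJ)/def2-SVP, in electronic energy. For the second solvent, the barrier, counted from the separated molecules, rises by 4.6 kcal/mol on the way from the gas phase into a conductor-like polarizable continuum model of acetonitrile, at B3LYP-D3(BJ)/def2-SVP, in electronic energy, and the barrier, counted from the separated molecules, rises by 4.7 kcal/mol on the way from the gas phase into the SMD (solvation model based on density) continuum model of acetonitrile, at B3LYP-D3(BJ)/def2-SVP, in electronic energy.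

The step closes with a -22.4 kcal/mol reaction energy in electronic energy between the minima at the two ends of the path at ωB97M-V/def2-TZVP//B3LYP-D3(BJ)/def2-SVP in the gas phase. The geometries' own level gives a -15.0 kcal/mol reaction energy in electronic energy between the minima at the two ends of the path at B3LYP-D3(BJ)/def2-SVP in the gas phase.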